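Which bond has to be made, between which labelled atoms, and which drawn bonds change their order in `C/[N:7]=[C:6](\C)[CH-:9][N+:3]#[C:4]c1ccccc1>>C[n:7]1[c:6](C)[cH:9][n:3][c:4]1-c1ccccc1`?

The step drawn here, read from left to right, is a ring closure of a C-imidoyl nitrile ylide to an imidazole.

The bond to be made is C4-N7, and no bond breaks. The reactant is an open chain with a formal positive charge on N3 and a formal negative charge on C9. C4 is the carbon of a triple bond to N3 and carries a phenyl group. N7 is the nitrogen of a double bond to C6 and carries a methyl group. C6 bears another methyl group, and C9, which stands between C6 and N3, bears one hydrogen. The product is an imidazole with no formal charges, and its ring has five atoms. In that ring C4 is bonded to N3, to N7 and to the phenyl group, and N7 is bonded to C4, to C6 and to its methyl group. Written with alternating bonds, the product has C4-N3 as a double bond where the reactant has a triple bond. C6-N7 drops to a single bond. C9-C6 rises to a double bond.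

Both levels are run on one set of geometries, from B3LYP-D3(BJ)/def2-SVP; the comparison is of electronic energies in the gas phase; by reaction energy is meant the difference between the reactant and the product, each at its lowest located minimum. The reaction energy of this step is -60.4 kcal/mol at B3LYP-D3(BJ)/def2-SVP, -56.5 kcal/mol at B3LYP-D3(BJ)/def2-TZVP: the reaction energy shifts by +3.9 kcal/mol. Among the 43 steps counted for this class, the median shift is +3.0 kcal/mol, with eight of ten between +2.6 kcal/mol and +3.6 kcal/mol; among those counted, this step lies over that span. For a further step of this class, the class's rule gives its reaction energy at B3LYP-D3(BJ)/def2-TZVP as the one at B3LYP-D3(BJ)/def2-SVP plus 3.0 kcal/mol, with a margin of 0.6 kcal/mol, as far as that span reaches from the median; that margin is on the change of level alone. For this step the rule yields -60.4 kcal/mol plus 3.0 kcal/mol, that is -57.4 kcal/mol, where B3LYP-D3(BJ)/def2-TZVP gives -56.5 kcal/mol, 0.9 kcal/mol away, outside the margin. On the same geometries the more reliable ωB97M-V/def2-TZVP gives this step a reaction energy of -66.1 kcal/mol.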